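The one bond that has to be made in `Cc1ccc([C:9]#[N+:6][CH-:5][C:3](C(F)(F)F)=[CH2:8])cc1>>Cc1ccc([C:9]2=[N:6][CH:5]=[C:3](C(F)(F)F)[CH2:8]2)cc1` is C9-C8, and none has to be broken outright. The drawn changes around it are these: C3-C8 drops to a single bond, C5-C3 rises to a double bond, and C9-N6 is drawn triple on the left and double on the right. C9 carries the methylphenyl ring, C3 carries the trifluoromethyl group, and C8 is a methylene end. On the left, N6 bears a formal positive charge and C5 a formal negative charge; the right side is neutral as drawn, with a five-membered ring of C9, N6, C5, C3 and C8. The step drawn here, read from left to right, is a 1,5-electrocyclisation of a C-vinyl nitrile ylide.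

The saddle point and the minima on both sides were optimised at B3LYP-D3(BJ)/def2-SVP, and every other level discussed here is a single point on those structures. Two questions are open. How high is the barrier to closing C9-C8, and how far does that figure differ from one level to another? Unless something else is named, barriers are counted from the minimum at the reactant end of the path and given in electronic energy, in the gas phase, at B3LYP-D3(BJ)/def2-SVP. For the level of the optimisation itself, the path from `C=C([CH-][N+]#Cc1ccc(C)cc1)C(F)(F)F` crosses an 11.5 kcal/mol barrier at B3LYP-D3(BJ)/def2-SVP in the gas phase, in electronic energy, above the minimum at the reactant end of the path. Its counterpart for the whole step is a reaction energy of -43.9 kcal/mol at B3LYP-D3(BJ)/def2-SVP in the gas phase, in electronic energy, between the minima at the two ends of the path.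

The review now takes the levels one at a time, beginning with the dispersion term. Taking that term away leaves a 13.0 kcal/mol barrier at B3LYP/def2-SVP//B3LYP-D3(BJ)/def2-SVP in the gas phase, in electronic energy, above the minimum at the reactant end of the path. The whole step then comes to a reaction energy of -42.5 kcal/mol at B3LYP/def2-SVP//B3LYP-D3(BJ)/def2-SVP in the gas phase, in electronic energy, between the minima at the two ends of the path. At B3LYP-D3(BJ)/def2-SVP, in electronic energy, the D3(BJ) dispersion term lowers the barrier, counted from the minimum at the reactant end of the path, by 1.5 kcal/mol.

What happens when the basis set alone is exchanged? The answer for the barrier is a 10.2 kcal/mol barrier at B3LYP-D3(BJ)/6-31G(d)//B3LYP-D3(BJ)/def2-SVP in the gas phase, in electronic energy, above the minimum at the reactant end of the path. For the step as a whole, the calculation arrives at a reaction energy of -46.1 kcal/mol at B3LYP-D3(BJ)/6-31G(d)//B3LYP-D3(BJ)/def2-SVP in the gas phase, in electronic energy, between the minima at the two ends of the path. With B3LYP-D3(BJ)/def2-SVP as the reference, B3LYP-D3(BJ)/6-31G(d)//B3LYP-D3(BJ)/def2-SVP gives a barrier, counted from the minimum at the reactant end of the path, that is 1.3 kcal/mol lower, in electronic energy in the gas phase.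

Two further levels exchange functional and basis set at once. The Minnesota functional enters with a 12.2 kcal/mol barrier at M06-2X/def2-TZVP//B3LYP-D3(BJ)/def2-SVP in the gas phase, in electronic energy, above the minimum at the reactant end of the path. Beside it stands a reaction energy of -48.1 kcal/mol at M06-2X/def2-TZVP//B3LYP-D3(BJ)/def2-SVP in the gas phase, in electronic energy, between the minima at the two ends of the path. Set against the starting level, with B3LYP-D3(BJ)/def2-SVP as the reference, M06-2X/def2-TZVP//B3LYP-D3(BJ)/def2-SVP moves the barrier, counted from the minimum at the reactant end of the path, by no more than 0.7 kcal/mol, in electronic energy in the gas phase: the two values count as about the same.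

The last level in this case brings a 9.9 kcal/mol barrier at PBE0-D3(BJ)/def2-TZVP//B3LYP-D3(BJ)/def2-SVP in the gas phase, in electronic energy, above the minimum at the reactant end of the path. For the full step it brings a reaction energy of -49.9 kcal/mol at PBE0-D3(BJ)/def2-TZVP//B3LYP-D3(BJ)/def2-SVP in the gas phase, in electronic energy, between the minima at the two ends of the path. With B3LYP-D3(BJ)/def2-SVP as the reference, PBE0-D3(BJ)/def2-TZVP//B3LYP-D3(BJ)/def2-SVP gives a barrier, counted from the minimum at the reactant end of the path, that is 1.6 kcal/mol lower, in electronic energy in the gas phase.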